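`C[C:3]#[C:9]C.COC(=O)C[S:2][OH:8]>>COC(=O)C[S@:2](/[C:9](C)=[CH:3]/C)=[O:8]`

`C[C:3]#[C:9]C.Fc1c(F)c(F)c([S:2][OH:8])c(F)c1F>>C/[CH:3]=[C:9](\C)[S@:2](c1c(F)c(F)c(F)c(F)c1F)=[O:8]`

Taken from left to right as drawn, each of the two reactions is a syn addition of a sulfenic acid to an alkyne over five centres, giving the vinyl sulfoxide.

The (methoxycarbonyl)methyl member and the pentafluorophenyl member start from the same alkyne, `C[C:3]#[C:9]C`: four carbons in a row, with C3 and C9 in the middle joined by the triple bond and a methyl group on each of them. The second molecule on the left-hand side of each reaction is a sulfenic acid, in which S2 is bonded to O8 and O8 is bonded to H8. The right-hand side of each reaction is one molecule, the vinyl sulfoxide, and it holds every atom of the two starting molecules. Reading across the arrow, two bonds are new, C3-H8 and C9-S2, and one is gone, O8-H8. C3-C9 is drawn triple on the left-hand side and double on the right-hand side. The sulfur-oxygen bond is drawn single on the left-hand side and double on the right-hand side.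

The one group that is changed is the group on S2. In the (methoxycarbonyl)methyl member it is a methylene carbon carrying a methyl ester. In the pentafluorophenyl member it is a benzene ring with five fluorine atoms, bonded to S2 through its sixth ring carbon. On each side of each reaction this group sits directly on S2, an atom whose bonds change.

What is compared throughout is the electronic reaction energy in the gas phase; for both members the reaction energy is taken between the separate, relaxed molecules of the two sides, right-hand side less left-hand side; two reaction energies within 1.0 kcal/mol of each other are too close to call; otherwise the more negative one is named as the lower; the four numbers rest on the structures optimised at B3LYP-D3(BJ)/def2-SVP.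

Taken at M06-2X/def2-TZVP, the reaction energy is -22.0 kcal/mol in the (methoxycarbonyl)methyl member's case and -19.6 kcal/mol in the pentafluorophenyl member's, so that the (methoxycarbonyl)methyl member lies 2.4 kcal/mol lower.

The reaction energies at ωB97M-V/def2-TZVP are -25.6 kcal/mol (the (methoxycarbonyl)methyl member) and -23.7 kcal/mol (the pentafluorophenyl member); the (methoxycarbonyl)methyl member's reaction energy is the lower of the two, by 1.9 kcal/mol.

The pentafluorophenyl member's reaction energy less the (methoxycarbonyl)methyl member's equals the energy of an exchange on paper, in which the pentafluorophenyl member's reaction runs forwards and the (methoxycarbonyl)methyl member's backwards.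

On going from M06-2X/def2-TZVP to ωB97M-V/def2-TZVP the reaction energy of the (methoxycarbonyl)methyl member shifts by -3.6 kcal/mol, the one of the pentafluorophenyl member by -4.1 kcal/mol; the difference reads +2.4 kcal/mol at M06-2X/def2-TZVP and +1.9 kcal/mol at ωB97M-V/def2-TZVP and so changes by 0.5 kcal/mol.

For 279 counted pairs from 200 reactions of the class, a pair's difference changes by a median of 0.2 kcal/mol, against 2.9 kcal/mol for a reaction energy alone, both as sizes; in eight pairs out of ten the change is 0.7 kcal/mol or less; of 184 pairs with a lower member at M06-2X/def2-TZVP, that member is still the lower at ωB97M-V/def2-TZVP in 170, the other one in none, and the call is too close in 14; this pair is one of the pairs counted for the class.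

For one more pair from the class, the difference at M06-2X/def2-TZVP is kept as the estimate at ωB97M-V/def2-TZVP, with 0.7 kcal/mol either way covering eight cases out of ten; the lower member stays the lower in 170 of 184 pairs that can be ranked; for a single reaction energy the median shift is 2.9 kcal/mol: at least twice a difference's 0.2 kcal/mol; the counts compare one setting with the other and give no verdict on either level.

Carried over unchanged, this pair's difference would be off by 0.5 kcal/mol, within the 0.7 kcal/mol allowed; the (methoxycarbonyl)methyl member stays the lower member, at M06-2X/def2-TZVP and at ωB97M-V/def2-TZVP.

How often such an estimate holds was counted on some computed cases of the class; for further cases it may hold less often.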